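Which bonds have to be made and broken, by atom label, in `C=[C:2]([C:5](=O)O)[C:4](=O)[N:3](C)C>>C[N:3](C)[C:5](=O)O.C=[C:2]=[C:4]=O`? Sorted by what happens to the bonds, this step stands with steps that start from one molecule, from two public data sets, recomputed alike, in which likewise a carbon-nitrogen bond forms, a carbon-carbon bond breaks, a carbon-nitrogen bond breaks and a carbon-carbon single bond becomes a double bond. In the steps of one class the same bonds change and the same ones share an atom; the members have at most 10 non-hydrogen atoms. In this step N3-C5 forms, C5-C2 breaks, N3-C4 breaks and C4-C2 rises to a double bond. What is the starting molecule? It is one open chain with C2 at its centre, an alkene carbon that bears no hydrogen. Three things sit on C2: a double bond to a methylene end, the carboxylic acid group through C5, and the dimethylamide group through C4. What sits on C4? C4 is the amide carbonyl carbon, with its oxygen and N3 on it, and N3 carries two methyl groups and no hydrogen. And on C5? C5 is the acid carbonyl carbon, bearing a carbonyl oxygen and a hydroxyl group. Where do the two ends of the new bond stand? In the reactant N3 and C5 stand three bonds apart, along the path N3, C4, C2, C5. At the saddle point these reacting atoms form a ring of four atoms. What is new in the products? The new bond N3-C5 gives dimethylcarbamic acid, in which C5 bears N3 where it bore C2. The other product is a chain of cumulated double bonds, with C2 doubly bonded to C4 and with C4 bearing C2 and its oxygen alone. Both barriers are electronic energies in the gas phase, counted from the minimum at the reactant end of the path, on geometries from B3LYP-D3(BJ)/def2-SVP. This step's barrier reads 72.0 kcal/mol at B3LYP/def2-SVP and 70.5 kcal/mol at B3LYP-D3(BJ)/def2-SVP, a move by -1.5 kcal/mol. Eight of ten of the 419 steps of its class computed alike show a move between -1.5 kcal/mol and +0.1 kcal/mol, with a median of -0.5 kcal/mol: this step lies at the lower edge of that span. The class's median move, -0.5 kcal/mol, is small: what counts on a next step of this class computed alike is the allowance: the barrier at B3LYP/def2-SVP with the median added came within 1.0 kcal/mol of the barrier at B3LYP-D3(BJ)/def2-SVP in eight of ten or more of these steps. If nothing is added, this step's barrier at B3LYP/def2-SVP is 1.5 kcal/mol off the one at B3LYP-D3(BJ)/def2-SVP; adding the median gives 71.5 kcal/mol and leaves 1.0 kcal/mol: within the allowance. The 419 steps counted include this step.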